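The forecaster could see the structures and the bonds that change, but it could see no number of the calculation. You get the same view now: `C/[N:4]=[CH:9]/[C:2](C(=O)C(F)(F)F)=[N+:6]=[N-:5]>>C[n:4]1[cH:9][c:2](C(=O)C(F)(F)F)[n:6][n:5]1`. The step drawn here, read from left to right, is a ring closure of an alpha-diazoimine to a 1,2,3-triazole.

So what can you read off the drawing? N4 carries the methyl group and is double-bonded to C9. C9 is bonded to C2, and C2 carries the trifluoroacetyl group and the diazo unit, with N6 formally positive and the terminal N5 formally negative. One bond forms, N4-N5. The other bonds in play, C9-C2, N4-C9, C2-N6 and N6-N5, change their order. The product, `Cn1cc(C(=O)C(F)(F)F)nn1`, has a five-membered ring.

How would you reason from there with no computer at hand? The forecaster pictured N4 using its lone pair to attack N5. It reasoned that the chain would keep the two ends close, so the geometric cost should be small. The forecaster expected the trifluoroacetyl group to stabilize the reactant and raise the barrier. The forecaster argued that the same group should make N5 a better electrophile. It thought the methyl group on N4 would help the attack slightly. The forecaster concluded that these effects should balance to a single figure for the barrier. And the forming bond? The forecaster reasoned that its length at the transition state should lie between the open-chain separation and the ring bond. It concluded that the transition state would be central rather than clearly early or late.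

Now open the calculation. Energies are given in electronic energy at ωB97M-V/def2-TZVP//B3LYP-D3(BJ)/def2-SVP in the gas phase, unless something else is named, and a barrier is counted from the minimum at the reactant end of the path.

How high is the climb? The calculation gives a barrier in electronic energy above the minimum at the reactant end of the path at ωB97M-V/def2-TZVP//B3LYP-D3(BJ)/def2-SVP in the gas phase that comes to 8.1 kcal/mol. The blind forecast of 18.0 kcal/mol for the barrier in electronic energy above the minimum at the reactant end of the path at ωB97M-V/def2-TZVP//B3LYP-D3(BJ)/def2-SVP in the gas phase lies 9.9 kcal/mol over the calculated value.

And the step as a whole? The computed path comes out with a reaction energy in electronic energy between the minima at the two ends of the path at ωB97M-V/def2-TZVP//B3LYP-D3(BJ)/def2-SVP in the gas phase that comes to -21.5 kcal/mol.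

Next, look at the new ring bond. The closed ring has an N4-N5 distance of 1.36 Å at the product end of the path. The optimised structure of the saddle point has an N4-N5 distance of 2.29 Å at the transition state. The forecast of 2.05 Å for N4-N5 is 0.24 Å shorter than the calculated value.

What about the electrons on the two nitrogens that meet? For the charges and bond orders that come now, the bond orders are of Wiberg's kind, in the IAO basis and the charges are IAO charges, at B3LYP-D3(BJ)/def2-SVP. Atom N4 has -0.28 e on N4 at the reactant end of the path and -0.23 e on N4 at the transition state. Atom N5 has -0.01 e on N5 at the reactant end of the path and 0.01 e on N5 at the transition state.

How far have the bonds come? The new link appears as N4-N5 with a bond order of 0.28. Elsewhere in the ring stand C9-C2 with a bond order of 1.10, N4-C9 with a bond order of 1.81 and N6-N5 with a bond order of 2.28. N4-N5 has made 21% of its change in bond order. Along the path the bonds change in one stage.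

On the position of the transition state along the path, the blind forecast that the transition state would be central does not hold: the saddle point is early.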